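`FC(F)(F)C[C@@:6]1([Cl:4])[N:5]=[N:7]1>>FC(F)(F)C[C:6][Cl:4].[N:5]#[N:7]`

`COC(=O)OC[C@@:6]1([Cl:4])[N:5]=[N:7]1>>COC(=O)OC[C:6][Cl:4].[N:5]#[N:7]`

Each of the two reactions drawn here, read from left to right, is a loss of dinitrogen from a diazirine to a carbene.

The single change between the two structures: the trifluoromethyl member carries a trifluoromethyl group where the methoxycarbonyloxy member carries a methoxycarbonyloxy group, bound through an oxygen atom. Everything else in the two drawings is identical. Each reactant has a three-membered ring of C6, N5 and N7, with a double bond between N5 and N7. C6 is the ring carbon, and outside the ring it holds Cl4 and a methylene carbon. The changed group hangs on that methylene carbon. It stands on no reacting atom and next to none: the methylene carbon lies between it and C6. In both reactions two bonds break, C6-N5 and C6-N7, and no bond forms as drawn. N5 and N7 stay bonded to each other and end up as dinitrogen, drawn with a triple bond. C6 keeps Cl4 and the methylene carbon, and it is the carbene centre of the other product, a chlorocarbene that still bears the side chain with its group.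

No structure is optimised anew for the other kind of energy: geometries and harmonic frequencies are those of B3LYP-D3(BJ)/def2-SVP; two barriers that lie 1.0 kcal/mol or less apart count as too close to call; all barriers here come from one level, B3LYP-D3(BJ)/def2-SVP, in the gas phase; the two barriers have the same kind of zero: the reactant at its lowest located minimum; 298.15 K and 1 atm, ideal gas, are the conditions of the free energies.

In electronic energy one finds a barrier of 34.8 kcal/mol for the trifluoromethyl member and of 32.0 kcal/mol for the methoxycarbonyloxy member; the gap is 2.8 kcal/mol, and the lower barrier is the methoxycarbonyloxy member's.

In free energy the barrier is 32.6 kcal/mol for the trifluoromethyl member and 29.7 kcal/mol for the methoxycarbonyloxy member, a gap of 2.9 kcal/mol with the methoxycarbonyloxy member as the lower.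

Going from electronic energy to free energy, the barrier of the trifluoromethyl member moves by -2.2 kcal/mol, that of the methoxycarbonyloxy member by -2.3 kcal/mol; the gap, the methoxycarbonyloxy member's barrier less the trifluoromethyl member's, goes from -2.8 kcal/mol to -2.9 kcal/mol: a move of 0.1 kcal/mol.

Among 102 counted pairs that 78 reactions of the class form, the median size of a barrier's move is 2.3 kcal/mol, that of a gap's move 0.5 kcal/mol; 1.2 kcal/mol or less is the move of eight gaps in ten; of the 60 pairs whose gap is called in electronic energy, the order in free energy is the same in 50, the reverse in none and too close to call in 10; this pair is among those counted.

When a further pair of the class is taken up, the gap in free energy is usually found within 1.2 kcal/mol of the gap in electronic energy; a single barrier is another matter: its median move, 2.3 kcal/mol, is at least twice the gap's, 0.5 kcal/mol; these numbers leave aside how near the harmonic treatment comes to the truth.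

For this pair the gap's move is 0.1 kcal/mol: within the 1.2 kcal/mol that covers eight cases of ten; the methoxycarbonyloxy member has the lower barrier in electronic energy and in free energy alike: the order holds.

How often such an estimate holds was counted on some computed cases of the class; for further cases it may hold less often.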